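`[C-:3]([OH:7])=[NH2+:9].CC[CH3:5]`

C3 of `[C-:3]([OH:7])=[NH2+:9]` has two neighbours, the hydroxyl oxygen O7 and the nitrogen N9, and carries no hydrogen; the drawing gives C3 a negative formal charge and N9, with its two hydrogens, a positive one. The partner `CC[CH3:5]` is propane, and its reacting atom C5 is a methyl carbon with H5 as one of its three hydrogens; beside C5 stands the methylene group of the chain. The product as drawn is `CC[CH2:5][CH:3]([OH:7])[NH2:9]`. The steps classed with this one are steps that start from two molecules, taken from a public data set and computed anew; they share one pattern of bonds with it: a carbon-carbon bond forms, a carbon-hydrogen bond forms, a carbon-hydrogen bond breaks and a carbon-nitrogen double bond becomes a single bond. For the class it counts which bonds change and which of them share an atom, nothing else in the molecules; no member has more than 10 non-hydrogen atoms. In this step the carbon-carbon bond that forms is C3-C5, which joins the carbon bearing O7 and N9 to the methyl end of propane. The carbon-hydrogen bond that breaks is C5-H5. The one that forms is C3-H5, and the same atom H5 is the hydrogen in both. The carbon-nitrogen double bond is C3-N9, which drops to a single bond. At the saddle point C3, C5 and H5 form a three-membered ring, with O7 and N9 outside it. New in the product are C3-C5 and C3-H5: C3 now bears four singly bonded neighbours, namely C5, the former H5, O7 and N9, C5 has become the end of a propyl chain with two hydrogens, and N9 is a neutral amino group. Both barriers count from the separated molecules, at B3LYP-D3(BJ)/def2-SVP, with geometries and harmonic frequencies of that level, as ideal gases at 298.15 K and 1 atm each; in this class two molecules meet at the saddle point. Zero-point energy, thermal enthalpy and entropy all change on the way up; the first two changes, and minus the temperature times the third, make the electronic barrier a free energy of activation. The electronic barrier of this step, 42.1 kcal/mol, becomes 50.7 kcal/mol in free energy: the correction amounts to +8.6 kcal/mol. By itself the entropy term is +10.4 kcal/mol: two molecules that moved freely are one unit at the saddle point, and that motion is now vibration. +9.3 kcal/mol is the median correction over 38 of the class's steps, and +7.8 kcal/mol to +10.6 kcal/mol holds four in five of them; the step told here lies inside that range. For a further step of the class: its electronic barrier plus 9.3 kcal/mol, margin 1.5 kcal/mol: enough in at least four of five counted steps. Applied here the rule yields 51.4 kcal/mol, the calculation 50.7 kcal/mol; that leaves 0.7 kcal/mol, which is inside the margin. This step's electronic barrier is better taken from ωB97M-V/def2-TZVP, which on the same geometries gives 52.0 kcal/mol.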